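The bonds to be made and broken are read off the drawn reaction, `COc1ccc([C:2](=[O:4])[N:6](C)[SiH3:5])cc1>>COc1ccc(/[C:2]([O:4][SiH3:5])=[N:6]\C)cc1`: Si5-O4 has to be made and Si5-N6 has to be broken. The step drawn here, read from left to right, is a 1,3-shift of a silyl group from nitrogen to oxygen.

The reactant is a tertiary amide of para-methoxybenzoic acid. Its carbonyl carbon C2 is joined to a benzene ring, doubly bonded to O4 and singly bonded to N6. The nitrogen N6 carries three groups: C2, a methyl group and the silyl group, whose silicon Si5 bears three hydrogens. The oxygen O4 is terminal and is bonded to C2 alone. The methoxy group stands para to C2 on the ring, and neither it nor the ring takes part in the bonds that change. The methyl group on N6 keeps its bond to nitrogen. Si5 is the atom shared by the bond that forms and the bond that breaks. Beside those two, C2 takes part through two bonds: N6-C2 rises to a double bond, and C2-O4 drops to a single bond. The product is a silyl imidate, an isomer of the reactant: O4 now bears Si5 with its three hydrogens, and N6 bears the methyl group beside its double bond to C2. As drawn, that double bond has the methyl group on N6 on the same side as the benzene ring and opposite O4. Neither molecule carries a formal charge, and no ring forms or opens between the two structures.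

Electronic energies in the gas phase, barriers from the reactant at its lowest located minimum; both levels on geometries from B3LYP-D3(BJ)/def2-SVP. +1.0 kcal/mol: by so much this step's barrier moves from B3LYP/def2-SVP, 9.7 kcal/mol, to B3LYP-D3(BJ)/def2-SVP, 10.7 kcal/mol. The 137 steps of its class computed alike show +1.0 kcal/mol in the median for that change, eight of ten between +0.6 kcal/mol and +1.5 kcal/mol: this step lies inside that span. A next step of this class computed alike: its barrier at B3LYP/def2-SVP plus the class's median, give or take 0.5 kcal/mol, is what to expect at B3LYP-D3(BJ)/def2-SVP: it held in eight of ten or more of these steps. On this step itself 9.7 kcal/mol with the median added gives 10.7 kcal/mol, 0.0 kcal/mol from the 10.7 kcal/mol at B3LYP-D3(BJ)/def2-SVP: within that allowance; taken as it is, the barrier at B3LYP/def2-SVP misses that at B3LYP-D3(BJ)/def2-SVP by 1.0 kcal/mol; this step is one of the 137 steps counted.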